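`C[CH:4]=[N+:1]=[N-:7].CC(=O)[C:6]1=[CH:9]C(=O)C=CC1=O`

Five atoms make up the ring in which the bonds change: C4, N1 and N7 of the diazo compound, and C6 and C9 of the quinone. The first partner is `C[CH:4]=[N+:1]=[N-:7]`. In it C4 carries a methyl group and a hydrogen, N1 is the central nitrogen with the formal positive charge, and N7 is the terminal nitrogen with the formal negative charge. The second partner is `CC(=O)[C:6]1=[CH:9]C(=O)C=CC1=O`. Here C6 and C9 are joined by a double bond inside a six-membered carbon ring that holds two carbonyl groups; C6 bears the acetyl group and C9 bears a hydrogen. The product is `CC(=O)[C@:6]12C(=O)C=CC(=O)[C@H:9]1[N:7]=[N:1][C@H:4]2C`.

Reading the two sides against each other gives the list of changes. C4-C6 forms and N7-C9 forms, so a five-membered ring is fused onto the six-membered one along the edge from C6 to C9. C4-N1 drops to a single bond. C6-C9 drops to a single bond. In the product the two nitrogen atoms are drawn with a double bond between them and without formal charges. C6 ends as a carbon with four carbon neighbours, while C4 and C9 each keep their hydrogen.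

Several things are open. How many stages does the path have? Where on it does the transition state lie, and how high? How do the two new bonds stand relative to each other at that point?

Two conventions are needed for what comes next. For the energies, barriers are counted from the complex of the two partners; unless something else is named they are given in electronic energy, in the gas phase, at B3LYP-D3(BJ)/def2-SVP. For the bonds, by bond order is meant the Wiberg bond order in the IAO basis.

On the number of stages, the calculation finds that the path has a single stage. The walk along that path begins near the reactant end of the stretch, where the things to look at are the two gaps that are to close, from C4 to C6 and from N7 to C9, and the energy paid at that place. There, at 23% of the stretch of the path in which the bonds change the electronic energy at B3LYP-D3(BJ)/def2-SVP in the gas phase is 6.8 kcal/mol above the complex of the two partners, with C4-C6 at 2.51 Å (bond order 0.14), N7-C9 at 2.31 Å (0.19).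

The next thing to look for is the top of the profile. In the computed path the transition state lies at 48% of the stretch of the path in which the bonds change. In terms of bond change, judged by how far the bond changes have come, the transition state is early. The reacting atoms there form the ring of five atoms, and a carbonyl group is turned s-cis to the reacting double bond beside it. As for the two new bonds, at the transition state, N7-C9 and C4-C6 are about equally far along. The height of this point is a barrier in electronic energy above the complex of the two partners at B3LYP-D3(BJ)/def2-SVP in the gas phase that comes to 10.6 kcal/mol. A single-point energy on the same geometries yields a barrier in electronic energy above the complex of the two partners at ωB97M-V/def2-TZVP//B3LYP-D3(BJ)/def2-SVP in the gas phase that comes to 9.9 kcal/mol.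

Beyond the top, the same two distances and their bond orders remain the quantities to watch, now on the product side, along with the energy relative to the starting complex. On that side, at 77% of the stretch of the path in which the bonds change the electronic energy at B3LYP-D3(BJ)/def2-SVP in the gas phase is 1.8 kcal/mol above the complex of the two partners, with C4-C6 at 1.92 Å (bond order 0.68), N7-C9 at 1.76 Å (0.74).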